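In `COc1ccc([S@@:8](=O)[O:4][CH2:5][C:2]#[CH:7])cc1>>COc1ccc([S:8](=O)([CH:7]=[C:2]=[CH2:5])=[O:4])cc1`, where do you find C7-S8, the bond to be made, and C5-O4, the bond to be broken? The step drawn here, read from left to right, is a [2,3] rearrangement of a propargyl sulfinate to an allenyl sulfone. Now look at the left side with me. What does sulfur carry in the reactant? S8 bears the para-methoxyphenyl ring, an oxo oxygen and O4, and you will see that it is drawn with a defined configuration. O4 is bonded to the methylene carbon C5, C5 to C2, and C2 is joined by a triple bond to C7, the terminal carbon with its one hydrogen. Where does sulfur attach? C7-S8 forms at that terminal carbon, while C5-O4 breaks. At the saddle point the reacting atoms S8, O4, C5, C2 and C7 form a ring of five atoms. And what is new in the product? You now have a sulfone: S8 bears two doubly bonded oxygens, one of them O4, and C7. The carbons C7, C2 and C5 make up an allene with a methylene end at C5, and C7 keeps its hydrogen. On geometries from B3LYP-D3(BJ)/def2-SVP throughout: electronic energies in the gas phase, with barriers from the reactant at its lowest located minimum. Between M06-2X/def2-TZVP and ωB97M-V/def2-TZVP this step's barrier moves by -2.4 kcal/mol: from 30.0 kcal/mol to 27.6 kcal/mol. That move has a median of -2.7 kcal/mol in its class (85 steps computed alike) and runs from -3.8 kcal/mol to -1.9 kcal/mol in eight of ten: this step lies inside that span. The barrier at ωB97M-V/def2-TZVP of a next step computed alike is estimated by its barrier at M06-2X/def2-TZVP with the class's median added, give or take 1.1 kcal/mol: of the steps counted, eight of ten or more bear that out. With nothing added this step's barriers at M06-2X/def2-TZVP and at ωB97M-V/def2-TZVP lie 2.4 kcal/mol apart; once the median is added the distance is 0.3 kcal/mol (the sum: 27.3 kcal/mol): within the allowance. This step is itself among the 85 steps counted.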